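The two reactions compared here share one reacting skeleton and differ in a single group, which can be read directly from the drawn structures. The 3-cyanophenyl member is drawn as `C[Se@@:2]([CH2:9][C:8](c1cccc(C#N)c1)=[CH2:7])=[O:6]>>C[Se:2][O:6][CH2:7][C:8](c1cccc(C#N)c1)=[CH2:9]`, and the tert-butoxy member as `CC(C)(C)O[C:8](=[CH2:7])[CH2:9][Se@@:2](C)=[O:6]>>CC(C)(C)O[C:8]([CH2:7][O:6][Se:2]C)=[CH2:9]`. In both, Se2 carries a methyl group and the oxygen O6, C9 links Se2 to C8, and C8 is double-bonded to the methylene end C7. The varied group stands on C8, the central carbon of the three. It sits next to C7 and next to C9, and C8 itself is the end of no bond that forms or breaks as drawn. In the 3-cyanophenyl member, C8 bears a benzene ring with the cyano group meta to the point of attachment. In the tert-butoxy member, C8 bears an oxygen that carries the tert-butyl group. Across the step, C7-O6 forms and C9-Se2 breaks, while C8-C9 rises to a double bond and C7-C8 and Se2-O6 each drop to a single bond. The reacting atoms form a ring of five atoms at the transition state.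

From the structures the forecaster mistakenly expected the aryl ring on C8 to spread out whatever partial charge or radical-like character would build up there, whereas an allyl unit carries a charge or radical mainly on its ends, here C7 and C9. The forecaster reasoned that this supposed spreading should give a moderate stabilisation of the transition state relative to the reactant. The forecaster reasoned that the oxygen lone pair of the tert-butoxy group would donate into the C7-C8 double bond and lower the energy of the reactant. It reasoned that this donation would be partly disrupted at the transition state. The forecaster expected the 3-cyanophenyl member to have the lower barrier by a stated margin.

The setting, unless another is named: electronic energy, ωB97M-V/def2-TZVP//B3LYP-D3(BJ)/def2-SVP, the gas phase, with a barrier measured from the reactant at its lowest located minimum. The blind forecast that the 3-cyanophenyl member would have the lower barrier holds: the barrier in electronic energy above the reactant at its lowest located minimum at ωB97M-V/def2-TZVP//B3LYP-D3(BJ)/def2-SVP in the gas phase for the tert-butoxy member, 23.6 kcal/mol, is higher than that for the 3-cyanophenyl member, 17.4 kcal/mol. As for the size of the gap, the blind forecast of 2.0 kcal/mol for the gap by which the 3-cyanophenyl member would lie below the other, both barriers taken in electronic energy above the reactant at its lowest located minimum at ωB97M-V/def2-TZVP//B3LYP-D3(BJ)/def2-SVP in the gas phase, came out 4.2 kcal/mol too small. In the calculation, the barrier in electronic energy above the reactant at its lowest located minimum at ωB97M-V/def2-TZVP//B3LYP-D3(BJ)/def2-SVP in the gas phase of the 3-cyanophenyl member lies 6.2 kcal/mol below that of the tert-butoxy member.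

Each transition state can now be read bond by bond. The forming bond C7-O6, at the methylene end beside the varied group, is the place to start. In the optimised structures, C7-O6 at the transition state of the 3-cyanophenyl member, 2.09 Å, is shorter than that bond at the transition state of the tert-butoxy member, 2.16 Å. Throughout, by bond order is meant the Wiberg bond order in the IAO basis, at B3LYP-D3(BJ)/def2-SVP. On that measure, the share of its change in bond order that C7-O6 has made at the transition state of the tert-butoxy member, 31%, and that at the transition state of the 3-cyanophenyl member, 34%, are about the same.

The breaking bond C9-Se2 lies on the other side of C8. Here, C9-Se2 at the transition state of the 3-cyanophenyl member, 2.45 Å, is shorter than that bond at the transition state of the tert-butoxy member, 2.56 Å, and the share of its change in bond order that C9-Se2 has made at the transition state of the tert-butoxy member, 51%, is larger than that at the transition state of the 3-cyanophenyl member, 44%. Within a single structure, at the transition state of the tert-butoxy member, C7-O6 is less advanced than C9-Se2. For the two saddle points as wholes, the transition state of the tert-butoxy member is central, and the transition state of the 3-cyanophenyl member is early.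

At the end of the step, the reaction energy in electronic energy between the reactant and the product, each at its lowest located minimum at ωB97M-V/def2-TZVP//B3LYP-D3(BJ)/def2-SVP in the gas phase for the tert-butoxy member, -12.8 kcal/mol, and that for the 3-cyanophenyl member, -13.6 kcal/mol, are about the same. For comparison, the barrier in electronic energy above the reactant at its lowest located minimum at B3LYP-D3(BJ)/def2-SVP in the gas phase for the 3-cyanophenyl member, 10.6 kcal/mol, is lower than that for the tert-butoxy member, 13.4 kcal/mol.

Does the C9-Se2 distance at the transition state go along with the barrier in this pair?

In this pair the lower barrier in electronic energy above the reactant at its lowest located minimum at ωB97M-V/def2-TZVP//B3LYP-D3(BJ)/def2-SVP in the gas phase goes with the shorter C9-Se2 distance at the transition state.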